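`C=C/[CH:7]=[N+:1](/C)[CH2-:2].CO[C:4]#[CH:3]`

The single change between the two reactions is the group on C4: the methoxy member starts from the alkyne `C#COC`, the 2-pyridyl member from the alkyne `C#Cc1ccccn1`. The partner is the same in both, `C=C/[CH:7]=[N+:1](/C)[CH2-:2]`, and the methoxy reaction is drawn as `C=C/[CH:7]=[N+:1](/C)[CH2-:2].CO[C:4]#[CH:3]>>C=C[C@H:7]1[N:1](C)[CH2:2][C:4](OC)=[CH:3]1`. The 2-pyridyl reaction has the same scheme, with the 2-pyridyl ring on C4 in place of the methoxy group. Two bonds form, C7-C3 and C2-C4, and they close a ring of five atoms that contains N1. C7-N1 drops to a single bond, and C3-C4, drawn triple in the alkyne, is drawn double in the ring. The varied group sits directly on C4, an atom that gains a bond; C3, at the other end of the triple bond, carries hydrogen.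

What does the exchange on C4 do to the barrier? At the transition state, what becomes of the new bond that reaches C4, and what of the one that reaches C3, one atom away from the group?

For the energies, here the level is ωB97M-V/def2-TZVP//B3LYP-D3(BJ)/def2-SVP in the gas phase, energies are told in electronic energy and a barrier is measured from the separated molecules, save where something else is named. In the calculation, from the methoxy member to the 2-pyridyl member the barrier in electronic energy above the separated molecules at ωB97M-V/def2-TZVP//B3LYP-D3(BJ)/def2-SVP in the gas phase goes down by 1.8 kcal/mol, from 0.7 kcal/mol to -1.1 kcal/mol.

The transition states come next. For the progress of the bonds, bond orders are Wiberg bond orders in the IAO basis, at B3LYP-D3(BJ)/def2-SVP. The transition state is early in both members.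

The group stands on C4. The bond to ask about at the start is C2-C4, the one that ends on that carbon. C2-C4 at the transition state of the 2-pyridyl member, 2.48 Å, is longer than that bond at the transition state of the methoxy member, 2.33 Å. In bond order, the share of its change in bond order that C2-C4 has made at the transition state of the methoxy member, 21%, and that at the transition state of the 2-pyridyl member, 18%, are about the same.

Then comes C7-C3, one atom removed from the group. The optimised structures have it that C7-C3 at the transition state of the methoxy member, 2.80 Å, is longer than that bond at the transition state of the 2-pyridyl member, 2.34 Å. As for its progress, the share of its change in bond order that C7-C3 has made at the transition state of the methoxy member, 12%, is smaller than that at the transition state of the 2-pyridyl member, 24%.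

Inside each transition state the two new bonds can also be set side by side. C7-C3 at the transition state of the methoxy member, 2.80 Å, is longer than C2-C4, 2.33 Å, whereas C2-C4 at the transition state of the 2-pyridyl member, 2.48 Å, is longer than C7-C3, 2.34 Å.

Where does the step end? It ends in the rings `C=C[C@@H]1C=C(OC)CN1C` and `C=C[C@H]1C=C(c2ccccn2)CN1C`. For the whole step, the reaction energy in electronic energy between the separate, relaxed molecules of the two sides at ωB97M-V/def2-TZVP//B3LYP-D3(BJ)/def2-SVP in the gas phase for the methoxy member, -93.3 kcal/mol, is lower than that for the 2-pyridyl member, -85.7 kcal/mol.

Computed a second way, the barrier in electronic energy above the separated molecules at B3LYP-D3(BJ)/def2-SVP in the gas phase for the 2-pyridyl member, -3.4 kcal/mol, is lower than that for the methoxy member, -1.2 kcal/mol.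

And the C2-C4 distance at the transition state: does it go along with the barrier in this pair?

In this pair the lower barrier in electronic energy above the separated molecules at ωB97M-V/def2-TZVP//B3LYP-D3(BJ)/def2-SVP in the gas phase goes with the longer C2-C4 distance at the transition state.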